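Question: how does the barrier of the ring closure `N/C(O)=[C:1](\N)[C:8]#[CH:5]>>[H]/[O+]=C(\N)[C@:1]1(N)[CH:5]=[C-:8]1` move when the energy on the optimised structures is taken at other levels of theory?

At the saddle point the reacting atoms C1, C8 and C5 form a ring of three atoms. In the reactant `N/C(O)=[C:1](\N)[C:8]#[CH:5]` the atom C1 is one end of a carbon-carbon double bond; it carries an amino group and the ethynyl group, in which C8 is joined to C1 and triply bonded to the terminal C5. The other end of the double bond carries a second amino group and a hydroxyl group. In the step, C1-C5 forms, so C1, C5 and C8 become a closed ring in the product `[H]/[O+]=C(\N)[C@:1]1(N)[CH:5]=[C-:8]1`. C8-C5 is drawn there as a double bond where the reactant has a triple bond. As drawn, C8 holds a formal negative charge, and the oxygen atom of the side chain, now doubly bonded to its carbon, holds a formal positive charge. C1 has four single bonds in the product.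

The saddle point and the minima on both sides of it were optimised at B3LYP-D3(BJ)/def2-SVP; every other level enters as an energy evaluation on those structures. Two things are open. By how much does the barrier move at each of the other levels, and in which direction? How high is it at each?

A convention comes before any energy: unless something else is named, an energy here is an electronic energy at B3LYP-D3(BJ)/def2-SVP in the gas phase, and a barrier is counted from the minimum at the reactant end of the path.

The shifts come next, starting with the level that shares the basis set of the optimisation. According to the calculation, going from B3LYP-D3(BJ)/def2-SVP to B3LYP/def2-SVP//B3LYP-D3(BJ)/def2-SVP, in electronic energy in the gas phase, moves the barrier, counted from the minimum at the reactant end of the path, by 0.4 kcal/mol, which counts as about the same. Next comes a level with another basis set, where the calculation gives that going from B3LYP-D3(BJ)/def2-SVP to M06-2X/def2-TZVP//B3LYP-D3(BJ)/def2-SVP, in electronic energy in the gas phase, moves the barrier, counted from the minimum at the reactant end of the path, by 0.9 kcal/mol, which counts as about the same. For the remaining level, the calculation gives that going from B3LYP-D3(BJ)/def2-SVP to ωB97M-V/def2-TZVP//B3LYP-D3(BJ)/def2-SVP, in electronic energy in the gas phase, lowers the barrier, counted from the minimum at the reactant end of the path, by 2.4 kcal/mol.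

Now the barriers themselves, in the same order of levels. The calculation gives that on the geometries optimised at B3LYP-D3(BJ)/def2-SVP, the saddle point's and those of the minima on both sides, the barrier in electronic energy above the minimum at the reactant end of the path in the gas phase comes to 54.8 kcal/mol at B3LYP-D3(BJ)/def2-SVP, 55.2 kcal/mol at B3LYP/def2-SVP, 53.8 kcal/mol at M06-2X/def2-TZVP and 52.3 kcal/mol at ωB97M-V/def2-TZVP.

The reaction energy is the other quantity of this step, again level by level. For the geometry's own level the calculation gives a 42.4 kcal/mol reaction energy in electronic energy between the minima at the two ends of the path at B3LYP-D3(BJ)/def2-SVP in the gas phase. Then it gives a 42.9 kcal/mol reaction energy in electronic energy between the minima at the two ends of the path at B3LYP/def2-SVP//B3LYP-D3(BJ)/def2-SVP in the gas phase. After that it gives a 40.7 kcal/mol reaction energy in electronic energy between the minima at the two ends of the path at M06-2X/def2-TZVP//B3LYP-D3(BJ)/def2-SVP in the gas phase. The series closes with a 39.6 kcal/mol reaction energy in electronic energy between the minima at the two ends of the path at ωB97M-V/def2-TZVP//B3LYP-D3(BJ)/def2-SVP in the gas phase.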